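Which bonds have to be made and broken in `CC[C:5]([CH:3]=[CH2:8])=[CH2:9].C/[CH:7]=[CH:4]/[N+](=O)[O-]>>CC[C:5]1=[CH:3][CH2:8][C@@H:4]([N+](=O)[O-])[C@H:7](C)[CH2:9]1`, and what stands at the reacting atoms on each side?

The step drawn here, read from left to right, is a Diels-Alder reaction.

C8-C4 and C9-C7 are the two bonds to be made. No atoms part company, and what is given up is one bond out of each of three drawn double bonds: C4-C7 drops to a single bond, and C8-C3 and C5-C9 each drop to a single bond. C3-C5 rises to a double bond.

The left side holds two separate molecules. `[CH2:8]=[CH:3][C:5](=[CH2:9])CC` is a conjugated diene whose four-carbon chain ends in the methylene carbons C8 and C9, with an ethyl group on the inner carbon C5 and a hydrogen on the inner carbon C3. `C/[CH:7]=[CH:4]/[N+](=O)[O-]` is an alkene carrying a nitro group on C4 and a methyl group on C7, the two drawn trans across the double bond. The new bond from C8 reaches the nitro-bearing carbon, and the new bond from C9 reaches the methyl-bearing carbon.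

The right side holds one molecule, `CC[C:5]1=[CH:3][CH2:8][C@@H:4]([N+](=O)[O-])[C@H:7](C)[CH2:9]1`, a cyclohexene with six carbons in its ring. C8 and C9 are ring methylene carbons there. C4 and C7 are stereocentres, each drawn with a defined configuration.

Throughout this class two molecules become one; a single level serves throughout, B3LYP-D3(BJ)/def2-SVP in the gas phase, for geometries and harmonic frequencies too; the two reaction energies told here are taken between the separate, relaxed molecules of the two sides, as the product side's energy less the reactant side's; free energies are for ideal gases at 298.15 K, each species at 1 atm. This step's reaction energy: -48.9 kcal/mol in electronic energy, -29.9 kcal/mol in free energy; the correction is +19.0 kcal/mol. +14.8 kcal/mol is the entropy term by itself: two freely moving molecules have become one, which trades translation and rotation for vibration; the rest of the correction, +4.2 kcal/mol, is zero-point energy and thermal enthalpy. Taking every class together, over 22,021 computed steps in which two molecules become one, none larger than 28 non-hydrogen atoms, the middle one of the corrections is +18.1 kcal/mol; four in five stay between +16.1 kcal/mol and +19.7 kcal/mol; without a class to go by, the estimate is the electronic reaction energy plus 18.1 kcal/mol, give or take 2.0 kcal/mol. That count is mostly of cycloadditions, though, and a whole class of any kind can lie outside its margin, often at about 15 kcal/mol. Narrowed to this class (4,078 counted steps) the median correction is +18.9 kcal/mol and four in five fall between +17.3 kcal/mol and +19.7 kcal/mol; the step told here stands inside that range. The finer rule puts the reaction energy in free energy of a further step of the class at its electronic reaction energy plus 18.9 kcal/mol, margin 1.6 kcal/mol, as far as that range reaches from the median; both margins are on the correction between the two kinds of energy, neither on the level's own error. This step by the coarser rule: -30.8 kcal/mol, against -29.9 kcal/mol from the calculation, a gap of 0.9 kcal/mol, inside that rule's margin of 2.0 kcal/mol. By the class's median, -48.9 kcal/mol plus 18.9 kcal/mol, the estimate for this step is -30.0 kcal/mol: a gap of 0.1 kcal/mol to the computed -29.9 kcal/mol, inside the class's margin of 1.6 kcal/mol; the nearer estimate is the class's.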